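Bonds at stake in `C[C:10](C)=[CH2:6].Clc1ccc([C:7](=[O:3])[O:4][OH:9])cc1>>C[C:10]1(C)[CH2:6][O:9]1.Clc1ccc([C:7]([OH:3])=[O:4])cc1`: C6-O9, C10-O9, H9-O3, O9-H9 and O9-O4. C6-O9, C10-O9 and H9-O3 form; O9-H9 and O9-O4 break. O9 comes off `[O:3]=[C:7]([O:4][OH:9])c1ccc(Cl)cc1` and ends up bridging C6 and C10, while H9 moves over to O3. The product `C[C:10]1(C)[CH2:6][O:9]1` is a three-membered ring. C6-C10 drops to a single bond, C7-O3 drops to a single bond, and O4-C7 rises to a double bond.

The second member is `C[C:10](Cl)=[CH2:6].Clc1ccc([C:7](=[O:3])[O:4][OH:9])cc1>>C[C@@:10]1(Cl)[CH2:6][O:9]1.Clc1ccc([C:7]([OH:3])=[O:4])cc1`. Only the group on C10 differs: one of the two methyl groups of `[CH2:6]=[C:10](C)C` is swapped for chlorine in `[CH2:6]=[C:10](C)Cl`. C10 gains a bond to O9, so the change sits directly on a reacting atom. C6 stays a methylene end in both, and the other reactant is the same.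

Questions for later me: how high is the barrier in each member? What happens to C10-O9 and to C6-O9 at the transition state? Does anything change at O9-O4 or around H9?

The setting, unless another is named: electronic energy, ωB97M-V/def2-TZVP//B3LYP-D3(BJ)/def2-SVP, the gas phase, with a barrier measured from the separated molecules. In the calculation, from the methyl member to the chloro member the barrier in electronic energy above the separated molecules at ωB97M-V/def2-TZVP//B3LYP-D3(BJ)/def2-SVP in the gas phase goes up by 5.1 kcal/mol, from 19.8 kcal/mol to 24.9 kcal/mol.

Now the two transition states, bond by bond. Bond orders are Wiberg bond orders in the IAO basis, at B3LYP-D3(BJ)/def2-SVP. The group sits on C10, and the next bond to ask about is C10-O9. In the optimised structures, C10-O9 at the transition state of the methyl member, 2.16 Å, is shorter than that bond at the transition state of the chloro member, 2.25 Å. Then the other new bond to O9, at the methylene end: C6-O9 at the transition state of the methyl member, 2.07 Å, is longer than that bond at the transition state of the chloro member, 1.92 Å. How do these two bonds compare inside one member? For the first of the pair, C10-O9 at the transition state of the methyl member, 2.16 Å, is longer than C6-O9, 2.07 Å. For the second, C6-O9 at the transition state of the chloro member, 1.92 Å, is shorter than C10-O9, 2.25 Å, and at the transition state of the chloro member, C6-O9 is further along than C10-O9.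

The breaking O9-O4 bond comes next: the calculation has an O9-O4 distance of 1.82 Å at the transition state of the methyl member and an O9-O4 distance of 1.85 Å at the transition state of the chloro member. How does it stand against the new bond to H9? O9-O4 is further along than H9-O3 at the transition state of the methyl member, and O9-O4 is further along than H9-O3 at the transition state of the chloro member. Around H9 itself, the two members are about the same in the H9-O3 distance, the O9-H9 distance and the mean share of their change in bond order that the several forming and breaking bonds have made, all at the transition state.

How evenly do the bonds change? The synchronicity at the transition state of the methyl member, 0.72, is larger than that at the transition state of the chloro member, 0.65. And where on the path do these saddle points stand? The transition state is early in both members. Computed end of the step: the reaction energy in electronic energy between the separate, relaxed molecules of the two sides at ωB97M-V/def2-TZVP//B3LYP-D3(BJ)/def2-SVP in the gas phase for the methyl member, -52.0 kcal/mol, and that for the chloro member, -51.0 kcal/mol, are about the same.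

Does the barrier go along with the C10-O9 distance at the transition state here?

In this pair the lower barrier in electronic energy above the separated molecules at ωB97M-V/def2-TZVP//B3LYP-D3(BJ)/def2-SVP in the gas phase goes with the shorter C10-O9 distance at the transition state.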